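Start with what the forecaster could see, and what was hidden. Visible were the two reactants, `C[N:7](C)[C:2]#N` and `C[O:8][CH2:4]C`, the two products, `C[N:7](C)[CH2:4]C` and `C[O:8][C:2]#N`, and the list of bonds that change. Hidden was every number of the calculation. Read the drawings yourself. C4-N7 forms and O8-C2 forms. C4-O8 breaks and N7-C2 breaks. The reacting atoms C2, N7, C4 and O8 make a ring of four atoms at the transition state.

How high should the barrier be? The forecaster reasoned that the exchange at the saturated carbon C4 would have the incoming N7 and the departing O8 on the same side. It thought that this arrangement should be strongly disfavoured. The forecaster judged N7 a poor nucleophile, because it pictured the lone pair as spread into the cyano group. It reasoned that the methoxy group should leave reluctantly. From all this the forecaster expected a barrier beyond ordinary thermal reach.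

What about the cyano carbon? The forecaster thought that the exchange at C2 would be the easier part, since it expected this carbon to accept a lone pair of O8 by bending. O8-C2 should therefore be largely made at the top, in the forecaster's view. N7-C2 was expected to be only moderately stretched from its conjugated reactant value. The forecaster pictured C4 as sitting roughly between O8 and N7. With both bonds at C2 thought to be partly intact, the forecaster judged the transition state to be central.

The energies are electronic energies at B3LYP-D3/TZVP in the gas phase, each side as the set optimised it, each molecule on its own: the energies and the saddle point come from the RGD1 data set, which assigned the saddle point to this reaction with a trained classifier and reports no path followed from it at a DFT level. Ours are the bond orders (Wiberg, IAO basis) and the IAO charges, at B3LYP-D3(BJ)/def2-SVP on the set's geometries.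

Look at the geometry around C2. The optimised saddle point has an O8-C2 distance of 2.02 Å at the transition state. The forecast of 1.50 Å for O8-C2 was 0.52 Å too short. Its neighbour in the ring shows an N7-C2 distance of 1.39 Å. On that bond, the forecast of 1.55 Å for N7-C2 was 0.16 Å too long. The two bonds at C4 complete the ring, with a C4-N7 distance of 2.19 Å and a C4-O8 distance of 2.23 Å.

How far has each bond come? At C4, C4-O8 has made 64% of its change in bond order, and C4-N7 has made 36% of its change in bond order. At C2, O8-C2 has made 21% of its change in bond order, and N7-C2 has made 14% of its change in bond order. You can also take the mean: on average the four forming and breaking bonds stand at 34% of their change in bond order. Where does that place the saddle point? The blind forecast that the transition state would be central does not hold: the saddle point is early.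

Now the energies. The two sides differ by a reaction energy of 9.6 kcal/mol. For the back reaction the data set has a reverse barrier of 71.1 kcal/mol above the separate products. In the forward direction you face an 80.7 kcal/mol barrier above the separate reactants. The blind forecast of 85.0 kcal/mol for the barrier was 4.3 kcal/mol too high.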